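I begin with what the forecaster could see. It had the two drawn structures, the list of changing bonds, the method and the medium. It had no length, no bond order and no energy of the calculation.

I read the structures myself. The reactant is `C=N/[C:7](=[NH+:9]/[NH-:4])[CH2:1][NH2:3]`. C7 carries three things: an imine nitrogen, the positively charged N9, and the methylene carbon C1. N9 bears the negatively charged N4. C1 bears the amino nitrogen N3. The product is `C=N[C:7]([NH:9][NH:4][NH2:3])=[CH2:1]`. There N3 sits on N4, and I count a chain of three nitrogens hanging from C7. So N4-N3 forms. N3-C1 breaks. The amino group changes its partner from carbon to nitrogen. The reacting atoms are N3, C1, C7, N9 and N4, so the transition state holds a ring of five atoms. Both formal charges are gone in the product.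

Now the forecast. The forecaster pictured an internal displacement at N3, with the anionic N4 as the attacking atom. It reasoned that the electrons left on C1 would flow toward C7 and quench the charge on N9. For the barrier it weighed two things. The forecaster thought that lone pairs on the two nitrogens would repel each other and make the climb harder. It reasoned that the neighbouring iminium would steady the leaving carbon and make the climb easier. For the geometry, the forecaster expected the breaking bond to be stretched beyond its normal length. It expected the forming bond to be somewhat long as well. The migrating nitrogen should then sit roughly between its old and its new partner. The forecaster concluded that the transition state would be central.

I commit to that retelling and turn to the calculation.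

The saddle point and the energies are the RGD1 data set's: electronic energies at B3LYP-D3/TZVP in the gas phase, each side as the set optimised it. The set assigned the saddle point to this reaction with a trained classifier and reports no path followed from it at a DFT level. Bond orders (Wiberg, IAO basis) and IAO charges are ours, at B3LYP-D3(BJ)/def2-SVP on the set's geometries.

I take the geometry before anything else. The calculation gives lengths of 1.60 Å for N4-N3 and 1.61 Å for N3-C1 at the transition state. Next I ask what the bond orders are there. The calculation gives a bond order of 0.80 for N4-N3 and a bond order of 0.77 for N3-C1. On the shares of change: N4-N3 stands at 81% of its change in bond order, and N3-C1 stands at 24% of its change in bond order. On their mean: the two forming and breaking bonds have made 52% of their change in bond order on average. The two flanking bonds of the ring come next. The calculation gives a bond order of 1.12 for N9-N4 and a bond order of 1.14 for C7-C1.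

Now the energies. How high is the climb? The calculation gives a barrier above the reactant that comes to 66.0 kcal/mol. For the balance between the two sides it gives a 10.4 kcal/mol reaction energy. For the way back it gives a reverse barrier of 55.6 kcal/mol above the product.

I go through the verdicts one item at a time. On the forming bond: the blind forecast of 1.95 Å for N4-N3 at the transition state is 0.35 Å longer than the calculated value. On the breaking bond: the forecast of 2.05 Å for N3-C1 is 0.44 Å longer than the calculated value. On the place of the saddle point: the blind forecast that the transition state would be central holds: the saddle point is central. On the height of the climb: the blind forecast of 29.0 kcal/mol for the barrier lies 37.0 kcal/mol under the calculated value.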